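How high is the barrier of this step, when one saddle point seems to carry so many different numbers?

Let us start with the drawing: `[CH3:5][OH:9].C[C@@H](Cl)[CH:1]=[O:3]>>[CH2:5]=[O:9].C[C@@H](Cl)[CH2:1][OH:3]`. On the left stands an alcohol, with C5 bearing the oxygen O9 and the hydrogen H5, and with H9 on O9. In the other molecule C1 is the carbonyl carbon, double-bonded to O3, and its neighbouring carbon bears a chlorine and a methyl group. H5 must go from C5 to C1, and H9 must go from O9 to O3. The bonds H5-C1 and H9-O3 form, and H5-C5 and O9-H9 break. C5-O9 rises to a double bond and C1-O3 drops to a single bond.

The step drawn here, read from left to right, is an uncatalysed transfer of two hydrogens from an alcohol to a carbonyl group.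

The forecaster pictured both transfers in one concerted event. The forecaster reasoned that a step with no metal or acid to polarise the carbonyl would be intrinsically hard. It reasoned that the hydride would have to leave a weakly activated carbon. It argued that two hydrogens would be forced into bridging positions at once. The forecaster expected the chlorine next to C1 to ease hydride delivery somewhat. For the reaction energy, the forecaster reasoned that the two half-transformations would nearly cancel. It argued that reducing a substituted carbonyl would cost energy against reducing an unsubstituted one. It expected the chlorine to offset part of that cost.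

To put numbers on the question we need a convention: unless something else is named, an energy here is an electronic energy at ωB97M-V/def2-TZVP on geometries from B3LYP-D3(BJ)/def2-SVP in the gas phase, and a barrier is counted from the separated molecules. The calculation arrives at a barrier in electronic energy above the separated molecules at ωB97M-V/def2-TZVP//B3LYP-D3(BJ)/def2-SVP in the gas phase that comes to 28.5 kcal/mol. As for the barrier, the blind forecast of 38.0 kcal/mol for the barrier in electronic energy above the separated molecules at ωB97M-V/def2-TZVP//B3LYP-D3(BJ)/def2-SVP in the gas phase came out 9.5 kcal/mol too high.

Now take the kinds of energy in turn. With zero-point energy, the same saddle point shows a barrier in electronic energy with zero-point energy above the separated molecules at ωB97M-V/def2-TZVP//B3LYP-D3(BJ)/def2-SVP in the gas phase that comes to 26.3 kcal/mol. Enthalpy brings a barrier in enthalpy above the separated molecules at ωB97M-V/def2-TZVP//B3LYP-D3(BJ)/def2-SVP in the gas phase that comes to 25.2 kcal/mol. The next kind, free energy, brings a barrier in free energy (harmonic, 1 atm) above the separated molecules at ωB97M-V/def2-TZVP//B3LYP-D3(BJ)/def2-SVP in the gas phase that comes to 38.1 kcal/mol.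

The treatment of low modes after Grimme places each vibration's entropy between that of a harmonic oscillator and that of a free rotor, the softer the vibration, the closer to the rotor, and it leaves zero-point energy and enthalpy harmonic. That treatment yields a barrier in free energy (low modes after Grimme, 1 atm) above the separated molecules at ωB97M-V/def2-TZVP//B3LYP-D3(BJ)/def2-SVP in the gas phase that comes to 38.4 kcal/mol. A change of standard state brings a barrier in free energy (harmonic, 1 M) above the separated molecules at ωB97M-V/def2-TZVP//B3LYP-D3(BJ)/def2-SVP in the gas phase that comes to 36.2 kcal/mol. For the low modes after Grimme, the same change brings a barrier in free energy (low modes after Grimme, 1 M) above the separated molecules at ωB97M-V/def2-TZVP//B3LYP-D3(BJ)/def2-SVP in the gas phase that comes to 36.5 kcal/mol.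

Now hold the geometries fixed and vary the level. Keeping the structures of the saddle point and of the minima on both sides as B3LYP-D3(BJ)/def2-SVP gave them, the barrier in electronic energy above the separated molecules in the gas phase is 19.9 kcal/mol at B3LYP-D3(BJ)/def2-SVP, 23.7 kcal/mol at B3LYP-D3(BJ)/6-31G(d), 27.6 kcal/mol at ωB97X-D/def2-TZVP and 28.5 kcal/mol at ωB97M-V/def2-TZVP. Taken one at a time, going from B3LYP-D3(BJ)/def2-SVP to B3LYP-D3(BJ)/6-31G(d)//B3LYP-D3(BJ)/def2-SVP, in electronic energy in the gas phase, raises the barrier, counted from the separated molecules, by 3.8 kcal/mol. Likewise, going from B3LYP-D3(BJ)/def2-SVP to ωB97X-D/def2-TZVP//B3LYP-D3(BJ)/def2-SVP, in electronic energy in the gas phase, raises the barrier, counted from the separated molecules, by 7.7 kcal/mol.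

What remains is where the step leads. The two ends of the path show a reaction energy of 2.7 kcal/mol in electronic energy between the minima at the two ends of the path at ωB97M-V/def2-TZVP//B3LYP-D3(BJ)/def2-SVP in the gas phase. The same pair has a reaction energy of 4.2 kcal/mol in electronic energy between the minima at the two ends of the path at B3LYP-D3(BJ)/def2-SVP in the gas phase. The two sides give a reaction energy of 1.3 kcal/mol in electronic energy between the separate, relaxed molecules of the two sides at ωB97M-V/def2-TZVP//B3LYP-D3(BJ)/def2-SVP in the gas phase. The blind forecast of 4.0 kcal/mol for the reaction energy in electronic energy between the separate, relaxed molecules of the two sides at ωB97M-V/def2-TZVP//B3LYP-D3(BJ)/def2-SVP in the gas phase came out 2.7 kcal/mol too high.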